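The bonds to be made and broken stand in the reaction `Fc1c(F)c(F)c(C[C:5]#[CH:9])c(F)c1F.C[B:4](Cl)[Cl:2]>>C[B:4](Cl)/[C:5](Cc1c(F)c(F)c(F)c(F)c1F)=[CH:9]\[Cl:2]`: C5-B4 and C9-Cl2 form, and B4-Cl2 breaks. C5-C9, drawn triple on the left, is drawn double on the right. Boron enters with a methyl group and two chlorine atoms and leaves with the methyl group and one chlorine atom; C5 keeps the methylene link to the pentafluorophenyl ring, and C9 keeps its hydrogen. As drawn, from left to right, this step is a haloboration of an alkyne, boron and the halogen adding to one side over four centres. How high is the saddle point of this step above the two separated molecules? What number does the barrier take when the kind of energy changes? And where does the step end?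

What follows is electronic energy at ωB97M-V/def2-TZVP on geometries from B3LYP-D3(BJ)/def2-SVP in the gas phase, with each barrier counted from the separated molecules, wherever nothing else is named. The calculation finds an 18.5 kcal/mol barrier in electronic energy above the separated molecules at ωB97M-V/def2-TZVP//B3LYP-D3(BJ)/def2-SVP in the gas phase. The series of energy kinds starts from this bare value. Vibrational zero-point energy is the next term, and with it the step carries a 19.5 kcal/mol barrier in electronic energy with zero-point energy above the separated molecules at ωB97M-V/def2-TZVP//B3LYP-D3(BJ)/def2-SVP in the gas phase. Thermal terms lead on to enthalpy, where the saddle point has an 18.9 kcal/mol barrier in enthalpy above the separated molecules at ωB97M-V/def2-TZVP//B3LYP-D3(BJ)/def2-SVP in the gas phase. Going from electronic energy to enthalpy at B3LYP-D3(BJ)/def2-SVP in the gas phase moves the barrier, counted from the separated molecules, by 0.4 kcal/mol: the two values count as about the same. Free energy is the next kind, and its harmonic form gives a 33.9 kcal/mol barrier in free energy (harmonic, 1 atm) above the separated molecules at ωB97M-V/def2-TZVP//B3LYP-D3(BJ)/def2-SVP in the gas phase. Going from electronic energy to free energy (harmonic, 1 atm) at B3LYP-D3(BJ)/def2-SVP in the gas phase raises the barrier, counted from the separated molecules, by 15.4 kcal/mol. A change in the treatment of the low modes gives a 34.4 kcal/mol barrier in free energy (low modes after Grimme, 1 atm) above the separated molecules at ωB97M-V/def2-TZVP//B3LYP-D3(BJ)/def2-SVP in the gas phase. The last variable is the standard state. The standard state of a free energy for a dissolved species is the fixed reference concentration at which that species is counted. On that reference the harmonic treatment gives a 32.0 kcal/mol barrier in free energy (harmonic, 1 M) above the separated molecules at ωB97M-V/def2-TZVP//B3LYP-D3(BJ)/def2-SVP in the gas phase. With the low modes treated as before, the same reference gives a 32.5 kcal/mol barrier in free energy (low modes after Grimme, 1 M) above the separated molecules at ωB97M-V/def2-TZVP//B3LYP-D3(BJ)/def2-SVP in the gas phase.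

Where does the path end? It ends at `C[B:4](Cl)/[C:5](=[CH:9]\[Cl:2])Cc1c(F)c(F)c(F)c(F)c1F`, where C5 bears boron and C9 bears chlorine and hydrogen. This step has a reaction energy of -9.8 kcal/mol in electronic energy between the minima at the two ends of the path at B3LYP-D3(BJ)/def2-SVP in the gas phase. It shows a reaction energy of -9.0 kcal/mol in electronic energy between the minima at the two ends of the path at ωB97M-V/def2-TZVP//B3LYP-D3(BJ)/def2-SVP in the gas phase.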